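The ring of atoms in which the bonds change can be read from the reaction as drawn: `C1CC1[N+:3](=[CH2:6])[O-:7].C1C[C:8](=[O:5])C1>>C1C[C:8]2(C1)[O:7][N:3](C1CC1)[CH2:6][O:5]2`.

The step drawn here, read from left to right, is a 1,3-dipolar cycloaddition of a nitrone to a carbonyl group.

Which atoms make up that ring? There are five of them: C6, N3 and O7 from the first molecule on the left, C8 and O5 from the second.

What are these two molecules? The first is the nitrone `[CH2:6]=[N+:3]([O-:7])C1CC1`. Its N3 bears a cyclopropyl group and the formal positive charge, O7 bears the formal negative charge, and C6 is a methylene end, joined to N3 by a double bond. The second is cyclobutanone, `[O:5]=[C:8]1CCC1`. Its carbonyl carbon C8 is a member of the four-membered ring and holds O5 by a double bond.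

Which bonds are new on the right, and which are gone? Two bonds form: C6-O5 joins the methylene end to the carbonyl oxygen, and O7-C8 joins the nitrone oxygen to the carbonyl carbon. C6-N3 drops to a single bond, and O5-C8 drops to a single bond. Both drawn double bonds of the left side are gone.

What stands on the right? One molecule, `C1C[C:8]2(C1)[O:5][CH2:6][N:3](C1CC1)[O:7]2`, with no formal charge on any atom. Its new five-membered ring holds two oxygens, one nitrogen and two carbons, and C8 is the one atom that this ring shares with the four-membered ring.

Throughout this class two molecules become one; each reaction energy is the difference between the separate, relaxed molecules of the two sides: what the product side has, less what the reactant side has; geometries, harmonic frequencies and energies are all computed at B3LYP-D3(BJ)/def2-SVP in the gas phase. This step has an electronic reaction energy of -16.7 kcal/mol; with zero-point energy it stands at -12.5 kcal/mol: a correction of +4.2 kcal/mol. Zero-point energy is what vibrations hold even at absolute zero; one molecule made from two has more vibrations than the two had together. Over 22,029 computed steps of every class in which two molecules become one (up to 28 non-hydrogen atoms), the median correction is +4.5 kcal/mol, four in five from +3.4 kcal/mol to +5.6 kcal/mol; a step of an unknown class can go by this: add 4.5 kcal/mol to its electronic reaction energy, give or take 1.1 kcal/mol. That margin comes from the classes counted, most of them cycloadditions, and holds less often outside them. The 36 steps counted for this class have their median correction at +3.9 kcal/mol, and four in five of the corrections lie between +3.4 kcal/mol and +4.5 kcal/mol; this step's own correction lies inside that range. For a further step of the class: add 3.9 kcal/mol to its electronic reaction energy to obtain the one with zero-point energy; margin 0.6 kcal/mol, as far as that range reaches from the median; such a margin covers the correction alone and says nothing of how accurate either reaction energy is. Here the rule by the count of molecules yields -12.2 kcal/mol and the calculation -12.5 kcal/mol: a gap of 0.3 kcal/mol, inside that rule's margin of 1.1 kcal/mol. The class's rule on this step: -16.7 kcal/mol plus 3.9 kcal/mol gives -12.8 kcal/mol, 0.3 kcal/mol from the computed -12.5 kcal/mol, inside the class's margin of 0.6 kcal/mol; here the two rules come equally near.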